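`FC(F)(F)/C=C(c1ccccc1)/[CH:4]=[CH:3]\[CH:8]=[CH:7]/[CH3:9]`

Let us begin with what sits on the reacting atoms as drawn. C9 is a methyl carbon, and its neighbour C7 is joined by a double bond to C8. C8 is singly bonded to C3, and C3 is joined by a double bond to C4. C4 carries one hydrogen and is bonded to the alkene carbon that bears the phenyl ring, while the other carbon of that alkene bears the trifluoromethyl group.

We write the step out on the board: `FC(F)(F)/C=C(c1ccccc1)/[CH:4]=[CH:3]\[CH:8]=[CH:7]/[CH3:9]>>FC(F)(F)/C=C(\c1ccccc1)[CH2:4]/[CH:3]=[CH:8]\[CH:7]=[CH2:9]`.

As drawn, from left to right, this step is a [1,5]-sigmatropic hydrogen shift.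

H9 starts on C9 and ends on C4. So the H9-C4 bond forms and the H9-C9 bond breaks. C9-C7 and C8-C3 each rise to a double bond, while C7-C8 and C3-C4 each drop to a single bond.

What might we anticipate from these structures? The forecaster reasoned that the reactant carries one long conjugated chain reaching the phenyl ring. It argued that the saturated C4 of the product should interrupt that chain. It reasoned that a terminal methylene should also be less stabilised than the internal alkene it replaces. The forecaster concluded that both effects should leave the product less stable than the reactant. For the climb, the forecaster reasoned that the saddle point should give up part of the conjugation. It thought that this loss and the uphill balance should push the barrier a little above that of an unsubstituted shift.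

Now we need a convention for the count. Barriers are counted from the reactant at its lowest located minimum; unless something else is named they are given in electronic energy, in the gas phase, at ωB97M-V/def2-TZVP//B3LYP-D3(BJ)/def2-SVP.

The saddle point stands at a barrier of 39.9 kcal/mol in electronic energy above the reactant at its lowest located minimum at ωB97M-V/def2-TZVP//B3LYP-D3(BJ)/def2-SVP in the gas phase. The blind forecast of 36.0 kcal/mol for the barrier in electronic energy above the reactant at its lowest located minimum at ωB97M-V/def2-TZVP//B3LYP-D3(BJ)/def2-SVP in the gas phase came out 3.9 kcal/mol too low.

The count can also begin on the path itself, which leaves us with a barrier of 37.8 kcal/mol in electronic energy above the minimum at the reactant end of the path at ωB97M-V/def2-TZVP//B3LYP-D3(BJ)/def2-SVP in the gas phase.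

Next we go back to the lowest minimum as our zero and change the method of the single points. Keeping the structures of the saddle point and of the minima on both sides as B3LYP-D3(BJ)/def2-SVP gave them, the barrier in electronic energy above the reactant at its lowest located minimum in the gas phase is 37.8 kcal/mol at B3LYP-D3(BJ)/def2-SVP, 39.2 kcal/mol at B3LYP-D3(BJ)/6-31G(d), 39.6 kcal/mol at M06-2X/6-311+G(d,p), 36.9 kcal/mol at PBE0-D3(BJ)/def2-TZVP and 39.9 kcal/mol at ωB97M-V/def2-TZVP.

We take the shifts one at a time. Set against B3LYP-D3(BJ)/def2-SVP, B3LYP-D3(BJ)/6-31G(d)//B3LYP-D3(BJ)/def2-SVP raises the barrier, counted from the reactant at its lowest located minimum, by 1.4 kcal/mol, both in electronic energy in the gas phase. Moving along the board, set against B3LYP-D3(BJ)/def2-SVP, M06-2X/6-311+G(d,p)//B3LYP-D3(BJ)/def2-SVP raises the barrier, counted from the reactant at its lowest located minimum, by 1.8 kcal/mol, both in electronic energy in the gas phase. For the remaining entry, set against B3LYP-D3(BJ)/def2-SVP, PBE0-D3(BJ)/def2-TZVP//B3LYP-D3(BJ)/def2-SVP moves the barrier, counted from the reactant at its lowest located minimum, by 0.9 kcal/mol, which counts as about the same, both in electronic energy in the gas phase.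

Where does the step lead? The calculation gives a reaction energy in electronic energy between the minima at the two ends of the path at ωB97M-V/def2-TZVP//B3LYP-D3(BJ)/def2-SVP in the gas phase that comes to 2.0 kcal/mol. We also have a reaction energy in electronic energy between the minima at the two ends of the path at B3LYP-D3(BJ)/def2-SVP in the gas phase that comes to 4.3 kcal/mol. Our board then shows a reaction energy in electronic energy between the separate, relaxed molecules of the two sides at ωB97M-V/def2-TZVP//B3LYP-D3(BJ)/def2-SVP in the gas phase that comes to 1.9 kcal/mol. The blind forecast of 7.0 kcal/mol for the reaction energy in electronic energy between the separate, relaxed molecules of the two sides at ωB97M-V/def2-TZVP//B3LYP-D3(BJ)/def2-SVP in the gas phase came out 5.1 kcal/mol too high.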